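Which bonds change when this bromophenyl ketone comes apart, and how high is the barrier?

Good question, and the drawing answers the opening part of it. Start with the groups on and next to the reacting atoms in `Brc1ccc([C:5]2=[CH:9][CH2:7][C:8](=[O:3])[CH2:6]2)cc1>>[O+:3]#[C-:8].Brc1ccc([C:5]([CH:9]=[CH2:7])=[CH2:6])cc1`. On the left stands a ring of five atoms, all carbon: C5, C9, C7, C8 and C6, in that order around the ring. C8 is the carbonyl carbon, with O3 as its oxygen. Its two neighbours in the ring, C6 and C7, are methylene carbons, and each carries two hydrogens. C5 bears the bromophenyl group, with the bromine para to the link, and it is joined by a double bond to C9, which carries one hydrogen. So the carbonyl group and the ring double bond are kept apart by a methylene carbon on each side: C6 on the way from C8 to C5, C7 on the way from C8 to C9.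

Now read the right side. There stand two molecules, carbon monoxide and a diene that carries the bromophenyl group on C5. Go through the atoms and you can list the changes one by one. C8 and O3 have left the ring as a unit, so C7-C8 and C6-C8 break, and no new bond joins two atoms that were apart. C8-O3 rises to a triple bond. The remaining four carbons make up an open chain, running C6, C5, C9, C7. In that chain C5-C6 rises to a double bond, C7-C9 rises to a double bond, and C9-C5 drops to a single bond. The bromophenyl group stays on C5 throughout.

What does this step cost?

No structure was relaxed in a solvent: each number there rests on single points at the gas-phase geometries and is set against the gas phase; energies are electronic, at B3LYP-D3(BJ)/def2-SVP, the barrier counted from the minimum at the reactant end of the path; 0.5 kcal/mol or less counts as about the same. For this loss of carbon monoxide from the ring, the calculation arrives at a barrier of 54.4 kcal/mol in the gas phase. In the conductor-like model acetonitrile raises the barrier by 2.5 kcal/mol and toluene raises it by 1.4 kcal/mol. In SMD acetonitrile raises the barrier by 4.4 kcal/mol and toluene raises it by 3.4 kcal/mol. The two continuum models part most for toluene: SMD gives a barrier 2.0 kcal/mol higher than the conductor-like model. By charge is meant the IAO charge. The labelled atoms as drawn are the ring carbons C5, C6, C7, C8 and C9 and the oxygen O3; at them C7-C8 and C6-C8 break, C7-C9 and C5-C6 rise to double bonds, C8-O3 rises to a triple bond, and C9-C5 drops to a single bond. At the transition state the labelled atoms bear 0.40 e less charge, signs aside, than at the reactant end of the path. Take 100 steps computed alike whose labelled atoms bear over 0.10 e less charge, signs aside, at the transition state: acetonitrile in the conductor-like model lowers the barrier in 31 of them, leaves it about the same in 35 and raises it in 34; this step is among the 34 with the higher barrier; in SMD acetonitrile raises this step's barrier.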